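Student: What happens when this alpha-oxoketene meets this alkyne, and how high is the barrier?

Tutor: Let us begin at the reactant end of the path, with the two molecules as drawn. Write the reaction out: `CCC[C:3](=[C:7]=[O:4])[C:2](C)=[O:1].CO[C:8]#[CH:10]>>CCC[c:3]1[c:7](=[O:4])[c:8](OC)[cH:10][o:1][c:2]1C`. As drawn, from left to right, this step is a [4+2] cycloaddition of an alpha-oxoketene with an alkyne to a 4H-pyran-4-one.

Take the alpha-oxoketene, `CCC[C:3](=[C:7]=[O:4])[C:2](C)=[O:1]`, atom by atom. C3 carries the propyl chain and is double-bonded to C7, and C7 is double-bonded to O4. C3 is also joined by a single bond to C2, and C2 holds a methyl group and the double-bonded O1. That gives a chain of four atoms, O1, C2, C3 and C7, with O1 and C7 at its two ends. Now the alkyne, `CO[C:8]#[CH:10]`: C8 bears the methoxy group, C10 bears the hydrogen, and a triple bond joins them.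

Compare the two sides of the drawing. Two bonds form: O1-C10 and C7-C8. The old bonds change too: O1-C2 drops to a single bond, C3-C7 drops to a single bond, C2-C3 rises to a double bond, and C10-C8 drops to a double bond. The drawn product, `CCCc1c(C)occ(OC)c1=O`, has a six-membered ring with one oxygen in it.

Now we need numbers, and two conventions come with them. For the energies, energies are given in electronic energy at B3LYP-D3(BJ)/def2-SVP in the gas phase and a barrier is counted from the complex of the two partners, unless something else is named. For the bonds, bond orders are Wiberg bond orders in the IAO basis. The path runs in one stage.

Look at the atoms of the two new bonds, O1 and C10, then C7 and C8. Once 2% of the stretch of the path in which the bonds change lies behind, the electronic energy at B3LYP-D3(BJ)/def2-SVP in the gas phase has come to 16.1 kcal/mol above the complex of the two partners; O1-C10 measures 2.40 Å (bond order 0.05), C7-C8 measures 2.48 Å (0.07).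

Where does the transition state lie? The transition state lies at 33% of the stretch of the path in which the bonds change.

How high is it? The calculation gives a barrier of 24.0 kcal/mol in electronic energy above the complex of the two partners at B3LYP-D3(BJ)/def2-SVP in the gas phase. Beside it stands a barrier of 30.8 kcal/mol in electronic energy above the complex of the two partners at ωB97M-V/def2-TZVP//B3LYP-D3(BJ)/def2-SVP in the gas phase.

How far have the bond changes come at that saddle point? Judged by how far the bond changes have come at the transition state, 26% on average (under 40% early, over 60% late), the transition state is early; the per cent of the stretch says where it lies on the way, which is another measure.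

Go on along the path and return to O1-C10 and C7-C8. Once 76% of the stretch of the path in which the bonds change lies behind, the electronic energy at B3LYP-D3(BJ)/def2-SVP in the gas phase has come to 12.1 kcal/mol below the complex of the two partners; O1-C10 measures 1.71 Å (bond order 0.83), C7-C8 measures 1.57 Å (0.89). The path goes on beyond the point at 76% of that stretch: the energy there is still 51.0 kcal/mol above the minimum at the product end of the path. Overall the calculation finds a -63.1 kcal/mol reaction energy in electronic energy between the minima at the two ends of the path at B3LYP-D3(BJ)/def2-SVP in the gas phase.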